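Student: How high is the barrier of this rearrangement, and how does the number depend on the level at which it is evaluated?

Tutor: Begin with the ring of atoms in which the bonds change. Take the reactant `Fc1ccc([C@H:2]([O:8][CH:3]=[CH2:7])[CH:1]=[CH2:9])cc1` and walk along the chain C9, C1, C2, O8, C3, C7. These six atoms carry everything that happens. C2 bears the fluorophenyl group and is joined to O8 of the vinyl ether and to C1 of the vinyl group. The two chain ends, C7 and C9, are both methylene ends of double bonds and have no bond to each other in the reactant.

Now read the product `Fc1ccc(/[CH:2]=[CH:1]/[CH2:9][CH2:7][CH:3]=[O:8])cc1`. C7-C9 forms. O8-C2 breaks. C3-O8 rises to a double bond, which gives the aldehyde. C2-C1 rises to a double bond, next to the aryl ring. C7-C3 drops to a single bond, and C1-C9 drops to a single bond. At the saddle point the reacting atoms form a ring of six atoms, and its shape is a chair.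

The saddle point and the minima on both sides were optimised at B3LYP-D3(BJ)/def2-SVP, and every other level is a single point on those geometries. Before any value, the convention: energies are given in electronic energy at B3LYP-D3(BJ)/def2-SVP in the gas phase, unless something else is named, and a barrier is counted from the reactant at its lowest located minimum.

How high is the climb at the geometry's own level? The optimised structures yield a barrier of 24.5 kcal/mol in electronic energy above the reactant at its lowest located minimum at B3LYP-D3(BJ)/def2-SVP in the gas phase. What does the step give back? The two sides are separated by a reaction energy of -20.8 kcal/mol in electronic energy between the separate, relaxed molecules of the two sides at B3LYP-D3(BJ)/def2-SVP in the gas phase.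

What does a change of basis set alone do to the number? In that comparison, set against B3LYP-D3(BJ)/def2-SVP, B3LYP-D3(BJ)/6-31G(d)//B3LYP-D3(BJ)/def2-SVP lowers the barrier, counted from the reactant at its lowest located minimum, by 1.7 kcal/mol, both in electronic energy in the gas phase. The reaction itself then comes with a reaction energy of -21.9 kcal/mol in electronic energy between the separate, relaxed molecules of the two sides at B3LYP-D3(BJ)/6-31G(d)//B3LYP-D3(BJ)/def2-SVP in the gas phase.

Next keep that basis set and change the functional. Here, set against B3LYP-D3(BJ)/def2-SVP, M06-2X/6-31G(d)//B3LYP-D3(BJ)/def2-SVP raises the barrier, counted from the reactant at its lowest located minimum, by 7.6 kcal/mol, both in electronic energy in the gas phase. For the two sides this level has a reaction energy of -19.4 kcal/mol in electronic energy between the separate, relaxed molecules of the two sides at M06-2X/6-31G(d)//B3LYP-D3(BJ)/def2-SVP in the gas phase.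

Two levels remain, which share a functional and differ in basis set. For one of them, set against B3LYP-D3(BJ)/def2-SVP, PBE0-D3(BJ)/def2-SVP//B3LYP-D3(BJ)/def2-SVP raises the barrier, counted from the reactant at its lowest located minimum, by 3.6 kcal/mol, both in electronic energy in the gas phase. For the other, set against B3LYP-D3(BJ)/def2-SVP, PBE0-D3(BJ)/def2-TZVP//B3LYP-D3(BJ)/def2-SVP raises the barrier, counted from the reactant at its lowest located minimum, by 1.3 kcal/mol, both in electronic energy in the gas phase.

Which barrier do you quote, then? A barrier is quoted with the name of its level beside it. For this saddle point, with the saddle point and the minima on both sides kept as optimised at B3LYP-D3(BJ)/def2-SVP, the barrier in electronic energy above the reactant at its lowest located minimum in the gas phase comes to 24.5 kcal/mol at B3LYP-D3(BJ)/def2-SVP, 22.8 kcal/mol at B3LYP-D3(BJ)/6-31G(d), 32.1 kcal/mol at M06-2X/6-31G(d), 28.1 kcal/mol at PBE0-D3(BJ)/def2-SVP and 25.8 kcal/mol at PBE0-D3(BJ)/def2-TZVP.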